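Take this step and read the groups on its reacting atoms as drawn: `O=C(O)C[CH:2](O)[N+:5]#[C-:9]>>O=C(O)C[CH:2](O)[C:9]#[N:5]`. In this step, as in every member of its class, a carbon-carbon bond forms and a carbon-nitrogen bond breaks; the members are steps that start from one molecule, all from a public data set and recomputed here. The sorting looks at the changing bonds and at which of them share an atom, at nothing beyond in the molecule; the members hold up to 10 non-hydrogen atoms.

What sits on the reacting carbon? C2 carries one hydrogen and a hydroxyl group, and its third neighbour is a methylene carbon, which bears a carboxylic acid group. The fourth neighbour of C2 is N5, the nitrogen of an isocyano group. That group is drawn with two formal charges, plus on N5 and minus on the terminal atom C9, and a triple bond joins those two atoms. The two charges cancel, so the molecule as a whole is neutral. And what does C9 touch as drawn? N5 alone. Is any ring drawn in either molecule? None is. Which bonds must change? Two of them: C2-N5 breaks, and C2-C9 forms. In the product you find C2 bearing C9 where it bore N5: C9 is now the carbon of a cyano group, N5 is its terminal nitrogen, and the formal charges are gone.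

In this class one molecule passes through the saddle point; its barriers here are measured from the minimum at the reactant end of the path, at B3LYP-D3(BJ)/def2-SVP, on that level's own geometries and harmonic frequencies, the gas ideal at 1 atm, 298.15 K. To reach a free energy of activation the electronic barrier is corrected for zero-point energy, for thermal enthalpy and, through minus the temperature times its change, for entropy. In electronic energy the barrier is 39.9 kcal/mol, in free energy 38.4 kcal/mol: this step's correction comes to -1.5 kcal/mol. Four in five of 135 counted steps of the class show a correction from -3.1 kcal/mol to -0.2 kcal/mol, median -1.6 kcal/mol; this step's correction lies inside that range. Taking 1.6 kcal/mol off the electronic barrier of each of these steps gave the one in free energy to within 1.5 kcal/mol in at least four cases in five: the margin to keep. 39.9 kcal/mol less 1.6 kcal/mol leaves 38.3 kcal/mol; computed: 38.4 kcal/mol; the gap, 0.1 kcal/mol, lies inside the margin.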